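`[H]/N=C1\N=[C:9](C)[O:8][CH:3]1[O:7]C`

A: Which bonds change in this step, and what can I take from its barrier for a further step like it?

B: The ring of four reacting atoms at the saddle point, C3, O7, C9 and O8, belongs to this reaction: `[H]/N=C1\N=[C:9](C)[O:8][CH:3]1[O:7]C>>[H]/N=C(\N=[C:9](\C)[O:7]C)[CH:3]=[O:8]`. What changes in this step is this: a carbon-oxygen bond forms, two carbon-oxygen bonds break and a carbon-oxygen single bond becomes a double bond; the class of this step holds steps that start from one molecule, taken from two public data sets and computed anew, that share one pattern of such changes with it. Membership goes by the changing bonds and by which of them share an atom, not by what else the molecule bears; the largest member has 10 non-hydrogen atoms.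

Start with the reactant, `[H]/N=C1\N=[C:9](C)[O:8][CH:3]1[O:7]C`. Its drawn ring has five members: three carbons, one nitrogen and one oxygen. O8 is the ring oxygen, and it links C3 to C9. C9 carries a methyl group and a double bond to the ring nitrogen. C3 carries one hydrogen, O7 as the oxygen of a methoxy group, and a bond to the ring carbon that bears a double bond to an outer nitrogen with its own hydrogen. In the step, C3-O7 breaks and C9-O7 forms, with O7 as the atom shared by these two changes. C9-O8 breaks as well, which opens the drawn ring, and C3-O8 rises to a double bond. The product, `[H]/N=C([CH:3]=[O:8])\N=[C:9](\C)[O:7]C`, is an open chain. C3 is now an aldehyde carbon, with its hydrogen and a double bond to O8. C9 now bears the methoxy group through O7, in place of O8.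

In this class one molecule passes through the saddle point; its barriers here are measured from the minimum at the reactant end of the path, at B3LYP-D3(BJ)/def2-SVP, on that level's own geometries and harmonic frequencies, the gas ideal at 1 atm, 298.15 K. A Gibbs free energy of activation adds to the electronic barrier the changes in zero-point energy, thermal enthalpy and, times minus the temperature, entropy. A correction of -2.7 kcal/mol leads from this step's barrier of 72.6 kcal/mol in electronic energy to 69.9 kcal/mol in free energy. The class is counted over 110 steps: their median correction is -2.1 kcal/mol, and four in five of them fall between -3.4 kcal/mol and -0.9 kcal/mol; the step told here lies inside that range. With 2.1 kcal/mol taken off, the electronic barrier met the barrier in free energy within 1.3 kcal/mol in at least four of five counted steps; the same serves for a further step of the class. 72.6 kcal/mol less 2.1 kcal/mol leaves 70.5 kcal/mol; computed: 69.9 kcal/mol; the gap, 0.6 kcal/mol, lies inside the margin.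

How often such an estimate holds was counted on some computed cases of the class; for further cases it may hold less often.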